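Question: for the step `C/[CH:5]=[CH:1]\[CH:9]=[O:6].C1C[CH:7]=[CH:2]O1>>C[C@H:5]1[CH:1]=[CH:9][O:6][C@@H:2]2OCC[C@H:7]12`, how high is the barrier, how long are the forming bonds at the transition state, and where on the path does that transition state sit?

The forecaster could see the structures, the bonds that change, the level, the medium and what was asked; it could see no number of the calculation.

As drawn, from left to right, this step is a hetero-Diels-Alder reaction of a heterodiene with an alkene.

Partner A is `C/[CH:5]=[CH:1]\[CH:9]=[O:6]`, which bears C1, C5, O6 and C9, and partner B is `[CH:7]1=[CH:2]OCC1`, which bears C2 and C7.

Two bonds form, C5-C7 and O6-C2, and a six-membered ring closes, fused to the five-membered ring of partner B. C5 bears the methyl group, C9 and O6 make up the carbonyl group of partner A, and C2 carries the ring oxygen of partner B. In the drawn structures C1-C9 rises to a double bond, while C5-C1, C9-O6 and C7-C2 each drop to a single bond.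

The forecaster reasoned that the ring oxygen of partner B would push electron density onto C7. It reasoned that C2 could carry positive charge. It argued that the carbonyl group would draw density from C5 and make that carbon the electrophilic site. It thought that O6 would be the nucleophilic end of partner A. The forecaster concluded that polarity would bring C5-C7 ahead of O6-C2. At the transition state it expected the carbon-carbon bond to be fairly well developed and the carbon-oxygen bond to be long and weakly engaged. It expected the methyl group on C5 to lengthen C5-C7 a little and to raise the barrier somewhat. The forecaster guessed a barrier for the uncatalysed step, counted from the complex of the two partners. The forecaster concluded from the leading bond that the transition state would be central.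

The calculation locates a saddle point with a single imaginary frequency of 492i cm-1. The optimised structure has C5-C7 at 2.00 Å at the transition state. The forecast of 2.08 Å for C5-C7 turned out 0.08 Å too long, which counts as a hit. For the carbon-oxygen bond the same structure shows O6-C2 at 2.40 Å. The forecast of 2.52 Å for O6-C2 turned out 0.12 Å too long, which counts as a hit. The ring closes with C5-C7 at 1.54 Å at the product end of the path and O6-C2 at 1.44 Å.

The climb comes next. Energies are given in electronic energy at ωB97M-V/def2-TZVP//B3LYP-D3(BJ)/def2-SVP in the gas phase and a barrier is counted from the complex of the two partners, unless something else is named. Turning to the frontier orbitals, the gap from the HOMO of partner B to the LUMO of partner A at B3LYP-D3(BJ)/def2-SVP, 3.9 eV, is smaller than the gap from the HOMO of partner A to the LUMO of partner B at B3LYP-D3(BJ)/def2-SVP, 7.7 eV. Distortion and interaction describe the climb: the 21.6 kcal/mol of electronic energy to distort partner A, the 9.1 kcal/mol of electronic energy to distort partner B and the electronic interaction energy of -16.3 kcal/mol between them add up to the barrier of 14.4 kcal/mol in electronic energy above the separated molecules at B3LYP-D3(BJ)/def2-SVP in the gas phase. The electronic distortion energy of partner A at B3LYP-D3(BJ)/def2-SVP in the gas phase, 21.6 kcal/mol, is larger than that of partner B, 9.1 kcal/mol. The barrier asked for comes out as a 24.9 kcal/mol barrier at ωB97M-V/def2-TZVP//B3LYP-D3(BJ)/def2-SVP in the gas phase, in electronic energy, above the complex of the two partners. The blind forecast of 23.0 kcal/mol for the barrier in electronic energy above the complex of the two partners at ωB97M-V/def2-TZVP//B3LYP-D3(BJ)/def2-SVP in the gas phase turned out 1.9 kcal/mol too low, which counts as a hit. The whole step comes with a reaction energy of -30.8 kcal/mol at ωB97M-V/def2-TZVP//B3LYP-D3(BJ)/def2-SVP in the gas phase, in electronic energy, between the minima at the two ends of the path.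

The last part of the question concerns the look of the transition state. Charges are IAO charges and bond orders are Wiberg bond orders in the IAO basis, at B3LYP-D3(BJ)/def2-SVP. How far have the bonds come? The saddle point has C5-C7 with a bond order of 0.49 at the transition state and O6-C2 with a bond order of 0.17. In the chain of partner A the structure has C1-C9 with a bond order of 1.36, C5-C1 with a bond order of 1.34 and C9-O6 with a bond order of 1.55. The bond between the two reacting carbons of partner B shows C7-C2 with a bond order of 1.37. C5-C7 has covered 50% of the way to its product bond order, and O6-C2 has covered 19% of the way to its product bond order. The two forming bonds have made 35% of their change in bond order on average. The structure has a synchronicity of 0.56 at the transition state. The path runs in one stage. On the position of the saddle point along the path, the blind forecast that the transition state would be central does not hold: this is an early transition state.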